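`[F-:1].C1CC[CH:3]([Br:8])CC1`

Two bonds change in this step: F1-C3 forms and C3-Br8 breaks. The reactants are the fluoride ion `[F-]` and the ring compound `C1CC[CH:3]([Br:8])CC1`, a six-membered carbon ring whose carbon C3 carries the bromine Br8 and one hydrogen. The products are `C1CC[CH:3]([F:1])CC1` and the bromide ion `[Br-:8]`, so the negative formal charge passes from F1 to Br8 while C3 keeps its place in the ring. A single saddle point lies between the two sides. How high does it stand, and how does the answer depend on the way the height is quoted? A convention comes before any value: energies are given in electronic energy at ωB97M-V/def2-TZVP//B3LYP-D3(BJ)/ma-def2-SVP (with p functions on hydrogen) in a conductor-like polarizable continuum model of acetonitrile, unless something else is named, and a barrier is counted from the separated molecules; the geometries were optimised in that medium too. In that convention the calculation places the saddle point at a 9.1 kcal/mol barrier in electronic energy above the separated molecules at ωB97M-V/def2-TZVP//B3LYP-D3(BJ)/ma-def2-SVP (with p functions on hydrogen) in a conductor-like polarizable continuum model of acetonitrile.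

What becomes of this height when the kind of energy is changed? With the vibrational ground state included, the result is an 8.3 kcal/mol barrier in electronic energy with zero-point energy above the separated molecules at ωB97M-V/def2-TZVP//B3LYP-D3(BJ)/ma-def2-SVP (with p functions on hydrogen) in a conductor-like polarizable continuum model of acetonitrile. The thermal terms of the enthalpy give an 8.1 kcal/mol barrier in enthalpy above the separated molecules at ωB97M-V/def2-TZVP//B3LYP-D3(BJ)/ma-def2-SVP (with p functions on hydrogen) in a conductor-like polarizable continuum model of acetonitrile. The free energy comes next, as a 15.2 kcal/mol barrier in free energy (harmonic, 1 atm) above the separated molecules at ωB97M-V/def2-TZVP//B3LYP-D3(BJ)/ma-def2-SVP (with p functions on hydrogen) in a conductor-like polarizable continuum model of acetonitrile. What does the handling of the low vibrational modes do to it? The computed value is then a 15.4 kcal/mol barrier in free energy (low modes after Grimme, 1 atm) above the separated molecules at ωB97M-V/def2-TZVP//B3LYP-D3(BJ)/ma-def2-SVP (with p functions on hydrogen) in a conductor-like polarizable continuum model of acetonitrile. The standard state of a free energy for dissolved species is the reference concentration assigned to every species, which replaces the reference pressure of an ideal gas. On the molar reference, the harmonic treatment yields a 13.3 kcal/mol barrier in free energy (harmonic, 1 M) above the separated molecules at ωB97M-V/def2-TZVP//B3LYP-D3(BJ)/ma-def2-SVP (with p functions on hydrogen) in a conductor-like polarizable continuum model of acetonitrile. The same reference with the modified low modes yields a 13.5 kcal/mol barrier in free energy (low modes after Grimme, 1 M) above the separated molecules at ωB97M-V/def2-TZVP//B3LYP-D3(BJ)/ma-def2-SVP (with p functions on hydrogen) in a conductor-like polarizable continuum model of acetonitrile.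

What do other levels of theory make of the same structures? Here, on the geometries optimised at B3LYP-D3(BJ)/ma-def2-SVP (with p functions on hydrogen), the saddle point's and those of the minima on both sides, the barrier in electronic energy above the separated molecules in a conductor-like polarizable continuum model of acetonitrile comes to 12.3 kcal/mol at B3LYP-D3(BJ)/ma-def2-SVP (with p functions on hydrogen), 7.0 kcal/mol at B3LYP-D3(BJ)/def2-TZVP, 11.4 kcal/mol at M06-2X/def2-TZVP and 9.1 kcal/mol at ωB97M-V/def2-TZVP.

The reactant side holds a small anion, and the remaining question is what the surrounding medium does to the height of the saddle point. For the first medium, going from the gas phase to a conductor-like polarizable continuum model of dichloromethane at B3LYP-D3(BJ)/ma-def2-SVP (with p functions on hydrogen), both on the geometries optimised in a conductor-like polarizable continuum model of acetonitrile, in electronic energy, raises the barrier, counted from the separated molecules, by 28.2 kcal/mol. For the second, going from the gas phase to a conductor-like polarizable continuum model of acetonitrile at B3LYP-D3(BJ)/ma-def2-SVP (with p functions on hydrogen), both on the geometries optimised in a conductor-like polarizable continuum model of acetonitrile, in electronic energy, raises the barrier, counted from the separated molecules, by 30.6 kcal/mol. For the third, going from the gas phase to a conductor-like polarizable continuum model of water at B3LYP-D3(BJ)/ma-def2-SVP (with p functions on hydrogen), both on the geometries optimised in a conductor-like polarizable continuum model of acetonitrile, in electronic energy, raises the barrier, counted from the separated molecules, by 31.0 kcal/mol.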